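`[CH:1]#[N+:4][O-:9].C[C:5](C)=[CH2:3]>>C[C:5]1(C)[O:9][N:4]=[CH:1][CH2:3]1`

`Clc1cccc([C:1]#[N+:4][O-:9])c1.C[C:5](C)=[CH2:3]>>C[C:5]1(C)[O:9][N:4]=[C:1](c2cccc(Cl)c2)[CH2:3]1`

One class holds both reactions shown: taken from left to right as drawn, either one is a 1,3-dipolar cycloaddition of a nitrile oxide to an alkene.

One group separates the two reactions: C1 carries a hydrogen atom in the hydrogen member and a 3-chlorophenyl ring in the 3-chlorophenyl member. The left-hand side of each reaction holds two separate molecules. One is the nitrile oxide, a chain of C1, N4 and O9 with a triple bond C1-N4, a plus charge on N4 and a minus charge on O9. The other is the alkene, the same in both members, with a double bond between the methylene carbon C3 and C5, which bears two methyl groups. The right-hand side of each reaction holds one molecule with no formal charges, built around a ring of five atoms that runs C1, N4, O9, C5, C3 and back to C1. This ring has two bonds that the left-hand side lacks: C1-C3 and O9-C5. C3-C5 drops to a single bond. C1-N4 is drawn triple on the left and double on the right. The changed group sits directly on C1, an atom whose bonds change, on both sides of the reaction. The chlorine stands further off, at the meta position of the phenyl ring.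

The reaction energies compared are electronic ones, for the gas phase; both reaction energies are defined alike: the difference between the separate, relaxed molecules of the two sides, with the left-hand side subtracted; the four numbers rest on the structures optimised at B3LYP-D3(BJ)/def2-SVP; lower means further towards the negative; at 1.0 kcal/mol or less apart, two reaction energies are too close to call.

At B3LYP-D3(BJ)/def2-SVP the reaction energy of the hydrogen member is -45.0 kcal/mol and that of the 3-chlorophenyl member -46.7 kcal/mol, so that the 3-chlorophenyl member lies 1.7 kcal/mol lower.

At B3LYP-D3(BJ)/def2-TZVP the hydrogen member shows a reaction energy of -41.3 kcal/mol, the 3-chlorophenyl member one of -41.9 kcal/mol, 0.6 kcal/mol from each other: no lower member is named.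

On paper, the 3-chlorophenyl member's reaction forwards and the hydrogen member's backwards add up to an exchange, whose energy is the 3-chlorophenyl member's reaction energy less the hydrogen member's.

Between B3LYP-D3(BJ)/def2-SVP and B3LYP-D3(BJ)/def2-TZVP the shifts in reaction energy are +3.7 kcal/mol for the hydrogen member, +4.8 kcal/mol for the 3-chlorophenyl member; the difference between the two changes by 1.1 kcal/mol, from -1.7 kcal/mol to -0.6 kcal/mol.

For 865 pairs from 961 reactions of the class, a reaction energy shifts by 4.4 kcal/mol in the median, a difference by 0.5 kcal/mol (sizes only); eight in ten differences change by 0.9 kcal/mol at most; 624 pairs can be ranked at B3LYP-D3(BJ)/def2-SVP, and at B3LYP-D3(BJ)/def2-TZVP the ranking is unchanged in 541, reversed in none and lost, as too close, in 83; this pair was itself counted.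

Given a further pair from this class, the difference at B3LYP-D3(BJ)/def2-SVP serves as the estimate at B3LYP-D3(BJ)/def2-TZVP, to within 0.9 kcal/mol eight times out of ten; in 541 of the 624 ranked pairs the lower member stays the same; for a single reaction energy the median shift is 4.4 kcal/mol, two times the difference's 0.5 kcal/mol or more; whether either level is right in itself, these counts do not say.

Held against that rule, this pair's difference changes by 1.1 kcal/mol, outside the rule's 0.9 kcal/mol; at B3LYP-D3(BJ)/def2-SVP the lower reaction energy belongs to the 3-chlorophenyl member; at B3LYP-D3(BJ)/def2-TZVP the call is too close.

How often such an estimate holds was counted on some computed cases of the class; for further cases it may hold less often.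

On the same geometries the more reliable ωB97M-V/def2-TZVP gives reaction energies of -51.3 kcal/mol for the hydrogen member and -53.3 kcal/mol for the 3-chlorophenyl member. By those values the 3-chlorophenyl member has the lower reaction energy.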